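On the left of `C/[C:9](N)=[C:5](/O)[CH2:6][CH:7]=O>>C[C:9](N)([CH:7]=O)[C:5](O)=[CH2:6]`, C9 bears a methyl group and an amino group, C5 bears a hydroxyl group, and these two carbons share the double bond of the reactant. The amino and hydroxyl groups stand on the two ends of one carbon-carbon double bond. Next to C5 lies the methylene carbon C6, which carries the aldehyde group, and the aldehyde carbon is C7, bearing its hydrogen and its doubly bonded oxygen. The reactant is an unbranched chain of five carbons, running from the methyl carbon through C9, C5 and C6 to C7. A class means here the same pattern of bonds that form, break or change their order, between the same elements; its members are steps of two public data sets, computed anew. One bond forms in this step, one breaks, and two change their order, all among C5, C6, C7 and C9. The C6-C7 bond breaks, which detaches the aldehyde group from the methylene carbon, and the C9-C7 bond forms, which attaches that same group to the carbon bearing the methyl and amino groups. C6-C5 rises to a double bond, and C5-C9 drops to a single bond. The aldehyde group passes intact from C6 to C9, across C5; its hydrogen and oxygen stay on C7. At the saddle point the reacting atoms C5, C6, C7 and C9 form a ring of four atoms. In the product, the new C9-C7 bond makes C9 a carbon with four different groups on four single bonds: methyl, amino, aldehyde and the hydroxyl-bearing C5. C6 is now a terminal methylene carbon, doubly bonded to C5, which keeps its hydroxyl group. Counted from the minimum at the reactant end of the path: electronic energies, gas phase, geometries from B3LYP-D3(BJ)/def2-SVP throughout. From B3LYP/def2-SVP to B3LYP-D3(BJ)/def2-SVP this step's barrier goes from 54.5 kcal/mol to 53.5 kcal/mol: by -1.0 kcal/mol. In its class, 808 steps computed alike, the same change comes to -0.4 kcal/mol in the median and to between -1.4 kcal/mol and +0.4 kcal/mol in eight of ten: this step lies inside that span. Between B3LYP/def2-SVP and B3LYP-D3(BJ)/def2-SVP the class's median move is small, -0.4 kcal/mol: on a next step of this class computed alike it is the allowance that counts: 1.0 kcal/mol around the barrier at B3LYP/def2-SVP with the median added, as in eight of ten or more of these steps. For this step the sum is 54.1 kcal/mol and the barrier at B3LYP-D3(BJ)/def2-SVP 53.5 kcal/mol: 0.6 kcal/mol apart, within the allowance; without the median added the miss is 1.0 kcal/mol; this step is itself among the 808 steps counted.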